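Notes to self, drawing first: `COC(=O)[C:8](S(C)(=O)=O)=[N+:1]=[N-:2].c1coc(C[C:5]#[CH:9])n1>>COC(=O)[C@@:8]1(S(C)(=O)=O)[N:1]=[N:2][CH:9]=[C:5]1Cc1ncco1`. C8 carries an ester group and a methylsulfonyl group, and it is bonded to N1, which leads on to the end nitrogen N2. C5 is the internal alkyne carbon and carries a methylene arm to the oxazole ring, while C9 is the terminal alkyne carbon with its hydrogen. Two bonds form, C8-C5 and N2-C9, and the product has a ring of five atoms: C8, N1, N2, C9 and C5. C8 keeps both of its groups there.

The step drawn here, read from left to right, is a 1,3-dipolar cycloaddition of a diazo compound to an alkyne.

The forecaster reasoned that the methylsulfonyl group would make the dipole more electrophilic and also more stabilized. The forecaster judged the terminal alkyne to be unactivated, and it built its barrier figure on those two points. The forecaster expected the exchange of a triple bond and a diazo group for two new single bonds to release energy. It expected the well-stabilized dipole and the quaternary centre at C8 to trim that release.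

How high is the saddle point? The level is ωB97M-V/def2-TZVP//B3LYP-D3(BJ)/def2-SVP in the gas phase and the energies are given in electronic energy, unless something else is named; a barrier is counted from the separated molecules. The calculation gives a barrier in electronic energy above the separated molecules at ωB97M-V/def2-TZVP//B3LYP-D3(BJ)/def2-SVP in the gas phase that comes to 22.7 kcal/mol. On the height of this saddle point, the blind forecast of 21.0 kcal/mol for the barrier in electronic energy above the separated molecules at ωB97M-V/def2-TZVP//B3LYP-D3(BJ)/def2-SVP in the gas phase came out 1.7 kcal/mol too low, which counts as a hit.

Now the other kinds of energy. The first stop is a barrier in electronic energy with zero-point energy above the separated molecules at ωB97M-V/def2-TZVP//B3LYP-D3(BJ)/def2-SVP in the gas phase that comes to 23.7 kcal/mol. The enthalpy of activation is the enthalpy difference between the transition state and the starting molecules: electronic energy plus zero-point energy, thermal energy and the pressure-volume term. Next comes a barrier in enthalpy above the separated molecules at ωB97M-V/def2-TZVP//B3LYP-D3(BJ)/def2-SVP in the gas phase that comes to 23.1 kcal/mol. The move to free energy brings a barrier in free energy (harmonic, 1 atm) above the separated molecules at ωB97M-V/def2-TZVP//B3LYP-D3(BJ)/def2-SVP in the gas phase that comes to 38.0 kcal/mol. Changing the treatment of the vibrations leads to a barrier in free energy (low modes after Grimme, 1 atm) above the separated molecules at ωB97M-V/def2-TZVP//B3LYP-D3(BJ)/def2-SVP in the gas phase that comes to 38.6 kcal/mol. The last switch is the standard state, and there the calculation has a barrier in free energy (low modes after Grimme, 1 M) above the separated molecules at ωB97M-V/def2-TZVP//B3LYP-D3(BJ)/def2-SVP in the gas phase that comes to 36.7 kcal/mol.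

Every barrier up to here counts from the separated molecules. The other zero is the minimum at the reactant end of the path. Moving the count there gives a barrier in electronic energy above the complex of the two partners at ωB97M-V/def2-TZVP//B3LYP-D3(BJ)/def2-SVP in the gas phase that comes to 30.3 kcal/mol. Its counterpart on the free-energy side is a barrier in free energy (low modes after Grimme, 1 M) above the complex of the two partners at ωB97M-V/def2-TZVP//B3LYP-D3(BJ)/def2-SVP in the gas phase that comes to 31.6 kcal/mol. Counted from the complex of the two partners the barrier in electronic energy at B3LYP-D3(BJ)/def2-SVP in the gas phase is 11.9 kcal/mol higher than counted from the separated molecules. Keep basis-set superposition in mind: with a double-zeta basis, partners that sit close use each other's basis functions, so the complex and the saddle point both come out a few kcal/mol too low relative to the separated molecules.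

Now where the step leads. The path has a reaction energy in electronic energy between the minima at the two ends of the path at ωB97M-V/def2-TZVP//B3LYP-D3(BJ)/def2-SVP in the gas phase that comes to -37.8 kcal/mol. The geometry method has a reaction energy in electronic energy between the minima at the two ends of the path at B3LYP-D3(BJ)/def2-SVP in the gas phase that comes to -38.6 kcal/mol. The two sides have a reaction energy in electronic energy between the separate, relaxed molecules of the two sides at ωB97M-V/def2-TZVP//B3LYP-D3(BJ)/def2-SVP in the gas phase that comes to -49.8 kcal/mol. The blind forecast of -31.0 kcal/mol for the reaction energy in electronic energy between the separate, relaxed molecules of the two sides at ωB97M-V/def2-TZVP//B3LYP-D3(BJ)/def2-SVP in the gas phase came out 18.8 kcal/mol too high.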